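In `FC(F)(F)c1cc[c:5]([N+:6]#[C-:1])cc1>>FC(F)(F)c1cc[c:5]([C:1]#[N:6])cc1` one bond has to be made, C5-C1, and one has to be broken, C5-N6. The step drawn here, read from left to right, is a rearrangement of an isocyanide to a nitrile. The reactant is built on a six-membered benzene ring with two substituents in para positions. One ring carbon carries a trifluoromethyl group, whose carbon bears three fluorine atoms. The ring carbon opposite it is C5, the reacting ring atom. The other four ring carbons each bear a hydrogen and carry no label. C5 is bonded to its two ring neighbours and, outside the ring, to N6. N6 has two neighbours, C5 and C1, and is drawn with a formal positive charge. C1 is the terminal atom of the isocyano group: N6 is its sole neighbour, it bears no hydrogen, and it is drawn with a formal negative charge. The link from N6 to C1 is drawn as a triple bond. The two formal charges cancel, and the molecule as a whole is neutral. The three reacting atoms are connected as a chain in the drawing, C5 to N6 to C1, with the nitrogen in the middle. No bond of the trifluoromethyl group changes, and no bond within the ring changes. The drawing holds one molecule on each side, and no atom is added or lost. In the product, C5 bears C1 through the new bond, and C1 is now the atom between the ring and N6. N6 is the terminal atom, bonded to C1 alone, the triple bond between these two atoms stands as drawn, and neither atom carries a formal charge. In this class one molecule passes through the saddle point; level, geometries and harmonic frequencies: B3LYP-D3(BJ)/def2-SVP; an ideal gas, 298.15 K, 1 atm; barriers count from the reactant at its lowest located minimum. The Gibbs free energy of activation is the electronic barrier plus the changes in zero-point energy and thermal enthalpy, plus the entropy term, which is minus the temperature times the change in entropy. A correction of -1.7 kcal/mol leads from 42.5 kcal/mol in electronic energy to 40.8 kcal/mol in free energy. 192 reactions of the class are counted: their median correction is -1.5 kcal/mol, and four of five run from -1.9 kcal/mol to -1.3 kcal/mol; here it lies inside that range. Among these reactions a correction of -1.5 kcal/mol brought the electronic barrier to the one in free energy, within a margin of 0.4 kcal/mol, in at least four cases in five. Here: 41.0 kcal/mol with the median correction, 40.8 kcal/mol by the calculation: 0.2 kcal/mol apart, inside the margin.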